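`C1CC([C:7]([CH:1]=[C:4]=[O:3])=[O:8])C1.C[C:6]#[C:9]C`

The case is best opened at the reacting atoms as drawn. In the ketene partner, C4 carries O3 and is joined to C1, which bears one hydrogen. C1 is joined to the carbonyl carbon C7, and C7 carries O8 and a four-membered carbocycle. In the other partner, C6 and C9 are the two alkyne carbons, and each carries one methyl group. The step as a whole is `C1CC([C:7]([CH:1]=[C:4]=[O:3])=[O:8])C1.C[C:6]#[C:9]C>>C[c:6]1[o:8][c:7](C2CCC2)[cH:1][c:4](=[O:3])[c:9]1C`. As drawn, from left to right, this step is a [4+2] cycloaddition of an alpha-oxoketene with an alkyne to a 4H-pyran-4-one. Two bonds form, O8-C6 and C4-C9.

From the structures one would expect C4 to be the electrophilic site and the natural point of attack for the alkyne. The forecaster reasoned that O8 would be a weak nucleophile, and that its bond to C6 would become favourable only once C6 had developed cationic character through the first attack. The forecaster expected C4-C9 to form first and O8-C6 to close only afterwards. The forecaster pictured a single saddle with a second stage of ring closure behind it, a path in two stages. With the first bond partly made and the second not started, the forecaster judged the saddle to be central in overall progress. On the barrier, the forecaster reasoned that the ketene would be a good electrophile but the alkyne would offer little polarization beyond its methyl groups, and that bending the linear alkyne would cost energy.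

What follows is electronic energy at B3LYP-D3(BJ)/def2-SVP in the gas phase wherever nothing else is named, with each barrier counted from the complex of the two partners. Throughout, the bond orders are of Wiberg's kind, in the IAO basis and the charges are IAO charges. The pairs to look at are O8-C6 and C4-C9. 25% into the stretch of the path in which the bonds change, the electronic energy at B3LYP-D3(BJ)/def2-SVP in the gas phase stands at 19.6 kcal/mol above the complex of the two partners; O8-C6 is 2.42 Å long (bond order 0.07), C4-C9 is 2.08 Å long (0.30).

How high is the barrier? The calculation gives a barrier in electronic energy above the complex of the two partners at ωB97M-V/def2-TZVP//B3LYP-D3(BJ)/def2-SVP in the gas phase that comes to 26.5 kcal/mol. The path itself carries a barrier in electronic energy above the complex of the two partners at B3LYP-D3(BJ)/def2-SVP in the gas phase that comes to 20.6 kcal/mol. The blind forecast of 23.0 kcal/mol for the barrier in electronic energy above the complex of the two partners at B3LYP-D3(BJ)/def2-SVP in the gas phase was 2.4 kcal/mol too high.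

Where does the transition state lie? The transition state comes at 35% of the stretch of the path in which the bonds change. The blind forecast that the transition state would be central does not hold: judged by how far the bond changes have come at the transition state, 27% on average (under 40% early, over 60% late), the transition state is early; the per cent of the stretch says where it lies on the way, which is another measure.

Do C4-C9 and O8-C6 change together or one after the other? The blind forecast that C4-C9 would change before O8-C6 along the path holds: along the path O8-C6 lags behind C4-C9. C4-C9 reaches half of its change at 39% of the stretch of the path in which the bonds change, and O8-C6 reaches half of its change at 66% of that stretch. As for the shape of the path, the blind forecast that the path would run in two stages does not hold: along the path the bonds change in one stage.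

The pairs O8-C6 and C4-C9 can be taken up again at a point beyond the saddle. 77% into the stretch of the path in which the bonds change, the electronic energy at B3LYP-D3(BJ)/def2-SVP in the gas phase stands at 1.1 kcal/mol above the complex of the two partners; O8-C6 is 1.82 Å long (bond order 0.68), C4-C9 is 1.54 Å long (0.92). At 77% of that stretch the path is not yet at its end: the energy there lies 55.6 kcal/mol above the minimum at the product end of the path. The calculation finds a -54.5 kcal/mol reaction energy in electronic energy between the minima at the two ends of the path at B3LYP-D3(BJ)/def2-SVP in the gas phase.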